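I start with the structures as drawn. One molecule is `COC(=O)C[N+:2](=[CH2:4])[O-:7]`. N2 carries a positive formal charge, O7 a negative one. N2 is double-bonded to the methylene carbon C4. N2 also holds a methylene group that leads to a methyl ester. The other molecule is `NC(=O)[CH:6]=[CH2:1]`. C1 is a terminal methylene carbon. C6 bears the primary amide group.

Now the product, `COC(=O)C[N:2]1[CH2:4][CH2:1][C@@H:6](C(N)=O)[O:7]1`. I trace its ring: N2, C4, C1, C6, O7, back to N2. Five atoms as drawn. I commit to the bond changes. C4-C1 forms. O7-C6 forms. C4-N2 drops to a single bond. C1-C6 drops to a single bond. The amide ends up on the carbon next to the ring oxygen. The formal charges on N2 and O7 are gone.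

At the transition state the reacting atoms form a ring of five atoms, and its shape is exo, with the amide carbonyl s-cis to the reacting C1-C6 double bond. Fine. That is the step.

Now the question. How high is the barrier? And what do I mean by that word? One saddle point, one set of geometries, yet several ways to evaluate the energy. Which number do I quote? I fix a convention before any value: what follows is electronic energy at ωB97M-V/def2-TZVP on geometries from B3LYP-D3(BJ)/def2-SVP in the gas phase wherever nothing else is named, with each barrier counted from the separated molecules.

With that settled, the calculation finds a barrier in electronic energy above the separated molecules at ωB97M-V/def2-TZVP//B3LYP-D3(BJ)/def2-SVP in the gas phase that comes to 5.8 kcal/mol.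

What do the other levels say on the same geometries? I set them side by side: keeping the structures of the saddle point and of the minima on both sides as B3LYP-D3(BJ)/def2-SVP gave them, the barrier in electronic energy above the separated molecules in the gas phase is -0.2 kcal/mol at B3LYP-D3(BJ)/def2-SVP, -0.9 kcal/mol at B3LYP-D3(BJ)/6-31G(d), 5.1 kcal/mol at B3LYP-D3(BJ)/def2-TZVP, -1.8 kcal/mol at PBE0-D3(BJ)/def2-SVP and 5.8 kcal/mol at ωB97M-V/def2-TZVP.

Next I take each shift against the geometry's own level, one at a time. The other small basis comes up now: in electronic energy in the gas phase, the change from B3LYP-D3(BJ)/def2-SVP to B3LYP-D3(BJ)/6-31G(d)//B3LYP-D3(BJ)/def2-SVP moves the barrier, counted from the separated molecules, by 0.7 kcal/mol, which counts as about the same. Then the triple-zeta basis with the same functional: in electronic energy in the gas phase, the change from B3LYP-D3(BJ)/def2-SVP to B3LYP-D3(BJ)/def2-TZVP//B3LYP-D3(BJ)/def2-SVP raises the barrier, counted from the separated molecules, by 5.3 kcal/mol. Then the other functional: in electronic energy in the gas phase, the change from B3LYP-D3(BJ)/def2-SVP to PBE0-D3(BJ)/def2-SVP//B3LYP-D3(BJ)/def2-SVP lowers the barrier, counted from the separated molecules, by 1.6 kcal/mol.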